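Which atoms make up the ring in which the bonds change? The reaction as drawn has to say: `COC[N:3]=[N+:7]=[N-:9].COC(OC)[C:6]#[CH:1]>>COC[n:3]1[n:7][n:9][cH:1][c:6]1C(OC)OC`. Reading the labels, N3, N7 and N9 are the three nitrogens of the azide chain, and C6 and C1 are the two carbons of the triple bond. At the saddle point these reacting atoms form a ring of five atoms. What has to be settled next is which bonds are new. Two bonds form, N3-C6 and N9-C1, and they join the two ends of the azide chain to the two alkyne carbons. N3 carries the methoxymethyl group, C6 carries the carbon with two methoxy groups, and C1 carries the hydrogen.

The step drawn here, read from left to right, is a 1,3-dipolar cycloaddition of an azide to an alkyne.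

Three things remain open. How high is the barrier at the level that found the structures? What is the reaction energy there? And how far do these numbers differ at other levels?

The saddle point and the minima on both sides were optimised at B3LYP-D3(BJ)/def2-SVP, and every other level here is a single point on those geometries. Unless something else is named, an energy here is an electronic energy at B3LYP-D3(BJ)/def2-SVP in the gas phase and a barrier is counted from the separated molecules. For the saddle point the calculation finds a barrier of 10.2 kcal/mol at B3LYP-D3(BJ)/def2-SVP in the gas phase, in electronic energy, above the separated molecules. For the two ends of the step it yields a reaction energy of -78.6 kcal/mol at B3LYP-D3(BJ)/def2-SVP in the gas phase, in electronic energy, between the separate, relaxed molecules of the two sides.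

With the basis set unchanged, what does PBE0-D3(BJ)/def2-SVP give on those geometries? The answer on those geometries is a barrier of 10.2 kcal/mol at PBE0-D3(BJ)/def2-SVP//B3LYP-D3(BJ)/def2-SVP in the gas phase, in electronic energy, above the separated molecules. Set against B3LYP-D3(BJ)/def2-SVP, PBE0-D3(BJ)/def2-SVP//B3LYP-D3(BJ)/def2-SVP moves the barrier, counted from the separated molecules, by 0.0 kcal/mol: the two values count as about the same; both barriers are in electronic energy in the gas phase. And the energy of the whole step? The same geometries return a reaction energy of -87.7 kcal/mol at PBE0-D3(BJ)/def2-SVP//B3LYP-D3(BJ)/def2-SVP in the gas phase, in electronic energy, between the separate, relaxed molecules of the two sides.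

What of ωB97X-D/def2-TZVP, with its other functional and its other basis set: how high is the saddle point there? On the same geometries the answer comes to a barrier of 18.7 kcal/mol at ωB97X-D/def2-TZVP//B3LYP-D3(BJ)/def2-SVP in the gas phase, in electronic energy, above the separated molecules. What does the whole step come to? The computed answer is a reaction energy of -75.7 kcal/mol at ωB97X-D/def2-TZVP//B3LYP-D3(BJ)/def2-SVP in the gas phase, in electronic energy, between the separate, relaxed molecules of the two sides. And what separates this barrier from the first one? Set against B3LYP-D3(BJ)/def2-SVP, ωB97X-D/def2-TZVP//B3LYP-D3(BJ)/def2-SVP raises the barrier, counted from the separated molecules, by 8.5 kcal/mol; both barriers are in electronic energy in the gas phase.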